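A: Let us begin with the groups beside each moving bond. Molecule A, `c1c(S(=O)(N)=O)cc[c:4](-[n:1]2c(c(C(=O)CC)[cH:2][c:9]2-[c:8]2[cH:6]ccc[c:3]2[Cl:5])C)c1`, comes first. Around C8-C9 of molecule A, N1 bears an aryl ring, C2 bears a hydrogen, C3 bears a chlorine and C6 bears a hydrogen.

B: Molecule B, `c1cc(ccc1CO[C@H](c1[cH:15][c:13](-[c:10]2[c:11](cc(Cl)c[cH:17]2)Cl)[c:14](cc1)[C:12]#N)c1cncn1C)C#N`, comes next. Around C13-C10 of molecule B, C14 bears a cyano group, C15 bears a hydrogen, C11 bears a chlorine and C17 bears a hydrogen.

A: What kind of motion do they share?

B: Each shows the passage of two joined aromatic rings through one plane.

A: What is alike at those bonds, and what differs?

B: Each joins a six-membered carbon ring, with a chlorine on one side and a hydrogen on the other, to a second ring. The partner differs: in molecule A it is a five-membered ring holding nitrogen, and in molecule B it is a six-membered carbon ring. Further out, the aryl group in molecule A carries a sulfonamide, and the chlorine-bearing ring in molecule B carries a second chlorine opposite C10.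

A: Where do the numbers come from?

B: Both geometries and energies were taken from OrbMol v2, a neural network potential.

A: Then walk me through molecule A. Which atoms pass each other?

B: Going through the plane brings C3 of molecule A past C2 and C6 past N1. Where C3 of molecule A passes C2, the nearest approach is Cl5···H2 at 2.36 Å.

A: And the angle along the way?

B: At the transition state the twist about C8-C9 of molecule A comes to 0°; it is about 65° in the form it leaves and about 65° in the form it reaches. A turn about N1-C4 of molecule A comes with the motion.

A: Now molecule B. Which atoms meet?

B: In the flat form of molecule B C14 lines up with C17, and C15 with C11. Where C14 of molecule B passes C17, the nearest approach is C12···H17 at 2.04 Å. In the form it leaves the twist about C13-C10 of molecule B is about 60°, at the saddle point 0°, in the form it reaches about 60°.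

A: What reference stands behind those geometries?

B: The potential was trained to match ωB97M-V with def2-TZVPD.

A: And the energies?

B: Barriers count from the starting minimum, as gas-phase electronic energy. The calculation finds a climb of 8.8 kcal/mol to the saddle point for molecule A and a 13.8 kcal/mol barrier for molecule B. A single starting conformer stands behind each barrier.

A: How do the end points sit?

B: The end minus the start of molecule A comes to 0.2 kcal/mol, and the two count as level, and the end of molecule B lies 1.2 kcal/mol above the start.

A: How do the barriers compare?

B: Molecule B has the higher barrier, 5.0 kcal/mol above that of molecule A.

A: Does that gap belong to the axis?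

B: These are different molecules, so a gap in barrier need not come from the axis alone.

A: Were other routes over the top computed?

B: Each molecule has a single located transition state here, and more may exist.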